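A: The forecaster thought at once of a hydrogen hopping between neighbours. In `C[c:4]1[cH:7]cc[nH:3]1` the atom H7 sits on C7, and C4 next to it bears the methyl group.

B: So what must change, as drawn?

A: C7-H7 breaks and C4-H7 forms. The product is `C[C@H:4]1[C-:7]=C[CH+][NH:3]1`, where C4 carries four single bonds and formal charges appear on two ring carbons. H7, C4 and C7 make up a ring of three atoms at the saddle point.

B: How did the forecaster get from there to a barrier?

A: The forecaster reasoned that C4 would leave the conjugation of the ring once it became tetrahedral. It reasoned that the delocalised stabilisation of the ring would be lost and that a separation of charge would be created. The product was therefore expected to lie very high above the reactant.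

B: That concerns the two ends. What about the shift itself?

A: The forecaster reasoned that a hydrogen bridging two adjacent carbons should overlap poorly with both. It expected such a shift to be costly even with no energy difference between the ends. The forecaster judged that the methyl group would do little to help. It thought that the lone pair on N3 could ease the cost but should not offset the loss of delocalisation. A very high barrier was the guess.

B: And the place of the saddle point along the path?

A: The forecaster argued that so costly a step should have a transition state like the product. It expected C4-H7 to be fairly short there already, and it expected C7-H7 to be clearly stretched. The hydrogen would then bridge unevenly, leaning toward C4.

B: Good. Now the geometry from the calculation.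

A: As for the course, the path runs in one stage. The calculation finds C7-H7 measuring 1.09 Å at the reactant end of the path, and at the other end C4-H7 measuring 1.11 Å at the product end of the path. Between them the saddle point shows 1.23 Å for C4-H7 and 1.44 Å for C7-H7 at the transition state.

B: Is it a proper saddle point, and what moves in it?

A: The calculation gives a single imaginary frequency of 886i cm-1. Within that mode, C7-H7 makes up 77% of the stretching of the two forming and breaking bonds in the imaginary mode.

B: How far have the bonds changed? Say what the bond orders mean.

A: For that, the charges are IAO charges and the bond orders are of Wiberg's kind, in the IAO basis, at B3LYP-D3(BJ)/def2-SVP. The calculation gives a C4-H7 bond order of 0.57 at the transition state and a C7-H7 bond order of 0.33. In terms of progress, on average the two forming and breaking bonds stand at 65% of their change in bond order.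

B: And the two against each other?

A: By the calculation, at the transition state, C7-H7 and C4-H7 are about equally far along, with a synchronicity of 0.97 at the transition state.

B: Does the hydrogen carry charge as it moves?

A: The calculation has H7 with a charge of 0.13 e at the reactant end of the path and then H7 with a charge of 0.22 e at the transition state. For its old partner it gives C7 with a charge of -0.22 e at the reactant end of the path and C7 with a charge of -0.34 e at the transition state.

B: Then the energies. State the convention.

A: Here energies are given in electronic energy at ωB97M-V/def2-TZVP//B3LYP-D3(BJ)/def2-SVP in the gas phase, unless something else is named, and a barrier is counted from the minimum at the reactant end of the path. The calculation gives a barrier of 72.8 kcal/mol in electronic energy above the minimum at the reactant end of the path at ωB97M-V/def2-TZVP//B3LYP-D3(BJ)/def2-SVP in the gas phase. For the whole step it gives a reaction energy of 65.0 kcal/mol in electronic energy between the minima at the two ends of the path at ωB97M-V/def2-TZVP//B3LYP-D3(BJ)/def2-SVP in the gas phase.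

B: Now the guesses, one at a time. The height?

A: On that, the blind forecast of 70.0 kcal/mol for the barrier in electronic energy above the minimum at the reactant end of the path at ωB97M-V/def2-TZVP//B3LYP-D3(BJ)/def2-SVP in the gas phase came out 2.8 kcal/mol too low.

B: The position of the saddle point?

A: There the blind forecast that the transition state would be late holds: the transition state is late.

B: The new bond to C4?

A: For this length, the blind forecast of 1.30 Å for C4-H7 at the transition state came out 0.07 Å too long, which counts as a hit.

B: And the old bond to C7?

A: For that one, the forecast of 1.40 Å for C7-H7 came out 0.04 Å too short, which counts as a hit.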